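`C[C@@H:9](c1c(F)c(F)c(F)c(F)c1F)[OH:1].COC[CH:3]=[O:5]`

Reading this the way I read any scheme, I look at what hangs on the reacting carbons. C9 of the alcohol carries a methyl group, a benzene ring with five fluorines on it, the oxygen O1 and the hydrogen H9, and O1 carries H1. The ring has six carbons: five bear fluorine and the sixth is joined to C9. C3 is the aldehyde carbon, with O5 double-bonded to it, and next to it sits a methylene group that leads on to a methyl ether oxygen. Both partners are neutral. Here is the reaction as drawn: `C[C@@H:9](c1c(F)c(F)c(F)c(F)c1F)[OH:1].COC[CH:3]=[O:5]>>C[C:9](c1c(F)c(F)c(F)c(F)c1F)=[O:1].COC[CH2:3][OH:5]`. As drawn, from left to right, this step is an uncatalysed transfer of two hydrogens from an alcohol to a carbonyl group.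

Comparing the two sides, H9 moves from C9 to C3 and H1 moves from O1 to O5. H9-C3 and H1-O5 form; H9-C9 and O1-H1 break. C9-O1 rises to a double bond and C3-O5 drops to a single bond. The product pair is a ketone at C9 and a primary alcohol at C3, and the stereocentre at C9 is gone.

For what comes next, unless something else is named, an energy here is an electronic energy at B3LYP-D3(BJ)/def2-SVP in the gas phase and a barrier is counted from the complex of the two partners, and bond orders are Wiberg bond orders in the IAO basis. The atoms to watch on the path are H9 and H1, with C9 and O1 on the side they leave and C3 and O5 on the side they reach. In the calculation, once 26% of the stretch of the path in which the bonds change lies behind, the electronic energy at B3LYP-D3(BJ)/def2-SVP in the gas phase has come to 19.2 kcal/mol above the complex of the two partners; H9-C3 measures 1.68 Å (bond order 0.11), H1-O5 measures 1.57 Å (0.13), H9-C9 measures 1.12 Å (0.80), O1-H1 measures 0.99 Å (0.74).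

How high is the climb for this pair? The calculation finds a barrier that comes to 30.4 kcal/mol in electronic energy above the complex of the two partners at B3LYP-D3(BJ)/def2-SVP in the gas phase. Beside it stands a barrier that comes to 36.4 kcal/mol in electronic energy above the complex of the two partners at ωB97M-V/def2-TZVP//B3LYP-D3(BJ)/def2-SVP in the gas phase.

Where on the path does the transition state lie? On the computed path, the transition state comes at 52% of the stretch of the path in which the bonds change. As for the bonds, the four forming and breaking bonds have made 47% of their change in bond order at the transition state, on average: by that measure (under 40% early, over 60% late) it is central; where it lies on the way, in per cent of the stretch, is another measure.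

Do the two bonds that break, H9-C9 and O1-H1, change together or one after the other? Along the path H9-C9 and O1-H1 change together. For the energy profile, the path has a single stage.

Now look at C3 and O5, the atoms that take up H9 and H1. Once 95% of the stretch of the path in which the bonds change lies behind, the electronic energy at B3LYP-D3(BJ)/def2-SVP in the gas phase has come to 7.3 kcal/mol above the complex of the two partners; H9-C3 measures 1.11 Å (bond order 0.89), H1-O5 measures 0.98 Å (0.77), H9-C9 measures 1.98 Å (0.04), O1-H1 measures 1.64 Å (0.10). The point at 95% of that stretch is not the path's end: its energy stands 8.7 kcal/mol above the minimum at the product end of the path. The step as a whole comes out with a reaction energy that comes to -1.4 kcal/mol in electronic energy between the minima at the two ends of the path at B3LYP-D3(BJ)/def2-SVP in the gas phase.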